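`C[C:9](C[N:7]=[C:1](O)O)=[O:8]`

Two bonds have to be made: C9-N7 forms and C1-O8 forms. Nothing is broken outright. The drawn structures show C9-O8, the ketone's double bond, which drops to a single bond, and C1-N7, the imine-type double bond, which drops to a single bond.

What do the structures look like on either side? The reactant `C[C:9](C[N:7]=[C:1](O)O)=[O:8]` is an open chain: the ketone carbon C9 carries a methyl group and a methylene group, and that methylene group leads on to N7, which is doubly bonded to C1, a carbon bearing two hydroxyl groups. The product `C[C:9]12C[N:7]1[C:1](O)(O)[O:8]2` is bicyclic. C9, the methylene carbon and N7 make a three-membered ring, while C9, N7, C1 and O8 make a four-membered ring that shares the C9-N7 edge with it.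

What shape does the saddle point take? The two double bonds meet side by side, and the reacting atoms C9, N7, C1 and O8 form a ring of four atoms at the transition state.

How high is the climb to that point? A convention is needed for the energies: unless something else is named, an energy here is an electronic energy at B3LYP-D3(BJ)/def2-SVP in the gas phase, and a barrier is counted from the minimum at the reactant end of the path. For the geometry's own level, the optimised saddle point and minima yield a barrier of 62.4 kcal/mol in electronic energy above the minimum at the reactant end of the path at B3LYP-D3(BJ)/def2-SVP in the gas phase. And where does the bicyclic product lie? The same structures give a reaction energy of 44.6 kcal/mol in electronic energy between the minima at the two ends of the path at B3LYP-D3(BJ)/def2-SVP in the gas phase.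

How much do these numbers move when another level is applied as a single point to the saddle point and to the minima on both sides? Taking the next level by name, the calculation finds a barrier of 58.4 kcal/mol in electronic energy above the minimum at the reactant end of the path at M06-2X/def2-TZVP//B3LYP-D3(BJ)/def2-SVP in the gas phase. Set against the geometry's own level, in electronic energy in the gas phase, the change from B3LYP-D3(BJ)/def2-SVP to M06-2X/def2-TZVP//B3LYP-D3(BJ)/def2-SVP lowers the barrier, counted from the minimum at the reactant end of the path, by 4.0 kcal/mol. For the product end it returns a reaction energy of 35.7 kcal/mol in electronic energy between the minima at the two ends of the path at M06-2X/def2-TZVP//B3LYP-D3(BJ)/def2-SVP in the gas phase.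

What does the remaining level say? Its result for the two ends of the path is a reaction energy of 36.9 kcal/mol in electronic energy between the minima at the two ends of the path at ωB97M-V/def2-TZVP//B3LYP-D3(BJ)/def2-SVP in the gas phase. For the climb it comes to a barrier of 57.6 kcal/mol in electronic energy above the minimum at the reactant end of the path at ωB97M-V/def2-TZVP//B3LYP-D3(BJ)/def2-SVP in the gas phase. Against the level of the geometry, in electronic energy in the gas phase, the change from B3LYP-D3(BJ)/def2-SVP to ωB97M-V/def2-TZVP//B3LYP-D3(BJ)/def2-SVP lowers the barrier, counted from the minimum at the reactant end of the path, by 4.8 kcal/mol.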